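What has to be made and what has to be broken in `c1(C(F)(F)F)cc(-n2nc(nc2)C)[c:5]c(c1)N(C[CH:6]=[CH2:9])C(=O)c1ccc(c(Nc2nc(-c3cccnc3)cs2)c1)C>>c1sc(nc1-c1cnccc1)Nc1c(ccc(C(=O)N2c3[c:5](c(cc(c3)C(F)(F)F)-n3cnc(C)n3)[CH2:9][CH:6]C2)c1)C`? The one new bond is C9-C5, and C9-C6 falls to a single bond; as drawn, no bond breaks. In kind, the step is an attack of an aryl radical on an allyl group that makes a six-membered ring.

A sceptic asks next which atoms are involved, and the structures answer that. C5 is the radical carbon of the aryl ring and carries no hydrogen. One ring neighbour of C5 bears the methyl-substituted triazole ring, and the other bears the amide nitrogen. That nitrogen carries the allyl group, whose terminal methylene carbon is C9 and whose inner carbon is C6. In the product, the radical centre is C6.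

What has to be known now? How far apart do C9 and C5 stand at the transition state, and what length does C9-C6 have there? The transition state has C9-C5 of length 2.32 Å at the transition state, with C9-C6 measuring 1.35 Å at the transition state. Those lengths mean nothing alone, so the two outer pictures are needed. The reactant shows a C9-C6 separation of 1.32 Å at the start of the path. The product shows C9-C6 at 1.49 Å at the path's product end and C9-C5 at 1.51 Å at the path's end.

Lengths give no energy. How high is the barrier, and what is the energy of the whole step? For the energies, numbers mean gas-phase electronic energy, measured from the starting minimum. Energies and structures are those of a neural network potential named OrbMol v2. The computation yields a 3.2 kcal/mol barrier for this closure. The step as a whole comes with a -37.1 kcal/mol reaction energy between the path's two minima. One initial conformer stands behind the barrier. The potential mimics ωB97M-V/def2-TZVPD.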